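`COc1ccc([N+:5]([BH3-:6])=[CH2:3])cc1>>COc1ccc([N:5]([BH2:6])[CH3:3])cc1`

`COC(=O)c1ccc([N+:5]([BH3-:6])=[CH2:3])cc1>>COC(=O)c1ccc([N:5]([BH2:6])[CH3:3])cc1`

As drawn, from left to right, either reaction is a hydride shift from boron to carbon in the Lewis adduct of a borane and an imine.

Single change between the two structures: the para substituent on the aryl ring attached to N5. The 4-methoxyphenyl member has a methoxy group there, the 4-(methoxycarbonyl)phenyl member a methyl ester group, joined to the ring through its carbonyl carbon. Each reactant is built around N5, which carries a formal plus charge and three neighbours: the aryl ring, the methylene carbon C3 through a double bond, and the boron B6 through a single bond. B6 carries a formal minus charge and three hydrogens, H6 among them. In both members H6 shifts from boron to carbon: the bond H6-C3 forms and B6-H6 breaks. C3-N5 drops to a single bond. The ring is bonded directly to N5, an atom next to both C3 and B6. The changed group stands on the ring carbon opposite the one attached to N5, away from the reacting atoms, and no bond to it changes. Each product has no formal charges: N5 holds the ring, a methyl group made of C3 with the former H6 on it, and B6 with two hydrogens.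

The numbers compared are electronic energies at B3LYP-D3(BJ)/def2-SVP; each structure is the one optimised in the gas phase, with the solvent model added by a single-point calculation; two barriers that lie 1.0 kcal/mol or less apart count as too close to call; both members' barriers are counted from the reactant at its lowest located minimum.

The barriers in the gas phase are 28.0 kcal/mol for the 4-methoxyphenyl member and 25.8 kcal/mol for the 4-(methoxycarbonyl)phenyl member; the 4-(methoxycarbonyl)phenyl member's is the lower by 2.2 kcal/mol.

In a conductor-like polarizable continuum model of toluene, the 4-methoxyphenyl member has a barrier of 29.6 kcal/mol and the 4-(methoxycarbonyl)phenyl member one of 27.3 kcal/mol, a gap of 2.3 kcal/mol with the 4-(methoxycarbonyl)phenyl member as the lower.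

Set against the gas phase, the conductor-like model of toluene moves the 4-methoxyphenyl member's barrier by +1.6 kcal/mol and the 4-(methoxycarbonyl)phenyl member's by +1.5 kcal/mol; taken as the 4-(methoxycarbonyl)phenyl member's barrier less the 4-methoxyphenyl member's, the gap is -2.2 kcal/mol in the gas phase and -2.3 kcal/mol in the conductor-like model of toluene, a move of 0.1 kcal/mol.

Over 115 counted pairs, made of 80 reactions of this class, a barrier's move has a median size of 1.4 kcal/mol, a gap's move one of 0.3 kcal/mol, and eight of ten gaps move by no more than 0.6 kcal/mol; 75 of the pairs have a gap that is called in the gas phase: in the conductor-like model of toluene the order is kept in 71 of these, turned round in none and too close to call in 4; the count takes in this pair too.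

For a further pair of this class, the gap in the conductor-like model of toluene is usually found within 0.6 kcal/mol of the gap in the gas phase; a single barrier is another matter: its median move, 1.4 kcal/mol, is at least twice the gap's, 0.3 kcal/mol; the 0.6 kcal/mol comes from the spread of the gaps' moves and says nothing of the error of the continuum model.

For this pair the gap's move is 0.1 kcal/mol: within the 0.6 kcal/mol that covers eight cases of ten; the 4-(methoxycarbonyl)phenyl member has the lower barrier in the gas phase and in the conductor-like model of toluene alike: the order holds.

How often such an estimate holds was counted on some computed cases of the class; for further cases it may hold less often.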